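The step is drawn as `C=[C:1](N)/[C:7](=[CH:8]/C(N)=O)[NH2:6]>>C=[C:1](N)[CH:8](C(N)=O)[C-:7]=[NH2+:6]`: an amino group stands on C1 and another, N6, on C7, and C8 bears a carboxamide group and one hydrogen. The steps of one class all share one pattern of changing bonds between the same elements; in this step a carbon-carbon bond forms, a carbon-carbon bond breaks, a carbon-nitrogen single bond becomes a double bond and a carbon-carbon double bond becomes a single bond; the members are steps that start from one molecule, taken from a public data set and computed anew. In the steps of one class the same bonds change and the same ones share an atom; the members have at most 10 non-hydrogen atoms. The reactant is an open-chain, uncharged diene: C1 is double-bonded to a methylene end, C7 is double-bonded to C8, and the single bond C7-C1 links the two units. That single bond is the one that breaks. A new bond C1-C8 forms, so the unit made up of C1, its amino group and its methylene end changes its point of attachment from C7 to the neighbouring atom C8. C7-C8 drops to a single bond, and C7-N6 rises to a double bond. At the saddle point, C1, C7 and C8 form a three-membered ring, and N6 lies outside it. In the product, C8 bears four single bonds: to C1, to C7, to the carboxamide carbon and to its hydrogen. C7 has two bonds, the single bond to C8 and the double bond to N6, and it carries no hydrogen and a formal negative charge. N6, with two hydrogens, carries a formal positive charge, and the product is neutral overall. Both barriers count from the minimum at the reactant end of the path, at B3LYP-D3(BJ)/def2-SVP, with geometries and harmonic frequencies of that level, as an ideal gas at 298.15 K and 1 atm; in this class one molecule passes through the saddle point. The Gibbs free energy of activation is the electronic barrier plus the changes in zero-point energy and thermal enthalpy, plus the entropy term, which is minus the temperature times the change in entropy. This step's barrier goes from 83.0 kcal/mol in electronic energy to 80.5 kcal/mol in free energy: by -2.5 kcal/mol. One molecule keeps its translation and nearly all its rotation: the entropy term alone comes to -0.1 kcal/mol. 110 steps counted for the class: a median correction of -1.6 kcal/mol, four in five between -2.5 kcal/mol and -0.8 kcal/mol; this step's correction lies at the lower end of that range. An estimate for a further step of the class: its electronic barrier with 1.6 kcal/mol taken off, give or take 0.9 kcal/mol; at least four counted steps in five bear that out. Here: 81.4 kcal/mol with the median correction, 80.5 kcal/mol by the calculation: 0.9 kcal/mol apart, inside the margin.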